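I read the drawing: `C(=O)(CC[N:1]1CCC(CC1)c1ccc(F)cc1)c1ccc(F)cc1.[CH2:3](C=C)[Br:5]>>C=C[CH2:3][N@+:1]1(CCC(=O)c2ccc(F)cc2)CC[C@H](c2ccc(F)cc2)CC1.[Br-:5]`. The substrate holds one saturated six-membered ring. N1 is a member of it. The ring carbon opposite N1 bears a fluorophenyl group. Two methylene groups link N1 to a carbonyl group, and that carbonyl carbon bears a second fluorophenyl group. N1 has three carbon neighbours and no hydrogen. Now the allyl bromide. C3 is a methylene carbon. It bears Br5 and a vinyl group.

The step is a substitution of halide by a tertiary amine.

I list the changes. N1-C3 forms. C3-Br5 breaks. In the product N1 has four carbon neighbours and a formal positive charge, and Br5 is a bromide ion. Those are the two bonds I must watch. What do they look like at the saddle point? How far has each one changed there? Which partner gives electrons? How high is the barrier? I take them in turn.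

I begin with the allyl bromide. The calculation yields C3-Br5 at 1.96 Å in the path's first minimum. Then comes N1-C3 at 1.99 Å and C3-Br5 at 2.59 Å in the transition structure. Beside these I set N1-C3 at 1.53 Å at the product end of the path. What angle do N1, C3 and Br5 make at the transition state? The computed structure shows N1-C3-Br5 at 161° at the transition state.

I want a measure of bonding too. A word on terms: GFN2-xTB supplied the Wiberg bond orders and the charges. The two bonds stand at a bond order of 0.35 for N1-C3 at the saddle point and a bond order of 0.44 for C3-Br5.

Now the electrons. Which way has charge moved between the partners? The substrate has given up charge at the transition state, and the allyl bromide has taken up charge at the transition state.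

One question is left: the height. Both geometries and energies rest on OrbMol v2, which is a neural network potential. I need an energy now, and I take the setting: gas-phase free energy (Grimme's treatment of low modes, at 298 K and 1 atm), with barriers measured from the isolated molecules, unless noted. For this step I get a barrier of 38.0 kcal/mol. The path was followed from one starting conformer. The potential mimics ωB97M-V in def2-TZVPD.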